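A: The forecaster thought of a shift of the methyl group on seeing `O=[C:5]=[CH:4][C@H:1](O)[CH3:2]` beside `O=[C:5](/[CH:4]=[CH:1]\O)[CH3:2]`. As drawn, C2-C1 breaks and C2-C5 forms, and the hydroxyl group stays on C1 on both sides.

B: And the reacting atoms?

A: C1, C2, C4 and C5. The forecaster reasoned that a saturated methyl carbon would have to bridge both termini at once. It reasoned that the methyl group could offer no pi electrons to help. On the height, the forecaster expected a costly shift.

B: Did it see anything that would ease the shift?

A: Two things. The forecaster thought that the ketene carbon would accept the incoming alkyl group gladly. It reasoned that the lone pair of the hydroxyl oxygen would stabilise C1 as the methyl group leaves. The forecaster concluded that these effects would bring the barrier below that of a bare hydrocarbon, but that it would remain above ordinary pericyclic values.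

B: What about the look of the transition state?

A: The forecaster judged the product to be the more stable side, and it thought that this would pull the transition state toward the reactant. It argued that the bridging would keep both partial bonds long and alike. It expected the breaking bond to be the shorter of the two, and it guessed a central transition state.

B: Then let us have the setting of the calculation.

The saddle point and the energies are the RGD1 data set's: electronic energies at B3LYP-D3/TZVP in the gas phase, each side as the set optimised it. The set assigned the saddle point to this reaction with a trained classifier and reports no path followed from it at a DFT level. Bond orders (Wiberg, IAO basis) and IAO charges are ours, at B3LYP-D3(BJ)/def2-SVP on the set's geometries. The set lists the step the other way round, so the barrier at the set's level is counted from the set's energies of the saddle point and of the side told here as the reactant.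

B: Begin with the geometry. Where does the methyl carbon stand relative to the carbon it leaves?

A: The optimised saddle point has a C2-C1 distance of 2.19 Å at the transition state. For this breaking bond, the forecast of 2.12 Å for C2-C1 was 0.07 Å too short, which counts as a hit.

B: And toward the ketene carbon?

A: There the structure shows a C2-C5 distance of 2.02 Å. The forecast of 2.25 Å for C2-C5 was 0.23 Å too long. The guess that the breaking bond would be the shorter of the two did not hold.

B: How far have the two bonds come in bond order?

A: Each has its own share: C2-C1 stands at 64% of its change in bond order, and C2-C5 stands at 45% of its change in bond order. Averaged, the two forming and breaking bonds have made 54% of their change in bond order on average. On the position of the saddle point: the blind forecast that the transition state would be central holds: this is a central transition state.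

B: What of the two bonds that only change their order?

A: The bond orders show C5-C4 with a bond order of 1.45 at the transition state and C1-C4 with a bond order of 1.18.

B: Now the energies. What does the step return?

A: The two sides differ by a -21.6 kcal/mol reaction energy. The way back has a reverse barrier of 82.6 kcal/mol above the product.

B: And the forward climb?

A: The calculation gives a 61.0 kcal/mol barrier above the reactant. As to that height, the blind forecast of 49.0 kcal/mol for the barrier was 12.0 kcal/mol too low.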